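At the reactant end of the path stands an open chain, and the reaction as drawn is `CC[C:6]#[N+:2][N-:5][C:1](OC)=[CH2:4]>>CC[C:6]1=[N:2][N:5]=[C:1](OC)[CH2:4]1`. On the left, C6 carries an ethyl group and is joined to N2 by a triple bond. N2 bears a formal positive charge, and its neighbour N5 bears a formal negative charge. N5 is bonded to C1, which carries a methoxy group and a double bond to the methylene end, C4. Read along the chain, the atoms run C6, N2, N5, C1, C4. C6 and C4 share no bond on this side of the arrow.

On the right, the chain has closed into a five-membered ring. Read around this ring, the atoms run C6, N2, N5, C1, C4 and back to C6. C6-C4 forms. C1-C4 drops to a single bond, and N5-C1 rises to a double bond. C6-N2 is drawn double on this side, where the left side has it triple. The ethyl group still stands on C6 and the methoxy group on C1, and the drawing on the right carries neither of the two formal charges. C4 now lies in the ring between C6 and C1.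

The step drawn here, read from left to right, is a 1,5-electrocyclisation of an N-vinyl nitrile imine.

For the energies along the path, the level is B3LYP-D3(BJ)/def2-SVP in the gas phase, the energies are given in electronic energy and a barrier is counted from the minimum at the reactant end of the path, unless something else is named. For the bonds, the bond orders are of Wiberg's kind, in the IAO basis. The path runs in one stage.

The bond to watch is C6-C4. The point at 1% of the stretch of the path in which the bonds change has an electronic energy at B3LYP-D3(BJ)/def2-SVP in the gas phase of 10.4 kcal/mol above the minimum at the reactant end of the path, with 2.74 Å for C6-C4 (bond order 0.13).

Where does the transition state lie? The transition state lies at 27% of the stretch of the path in which the bonds change.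

How high is the barrier of this ring closure? The calculation gives a barrier that comes to 13.8 kcal/mol above the minimum at the reactant end of the path, in electronic energy at B3LYP-D3(BJ)/def2-SVP in the gas phase. Beside it stands a barrier that comes to 11.4 kcal/mol above the minimum at the reactant end of the path, in electronic energy at ωB97M-V/def2-TZVP//B3LYP-D3(BJ)/def2-SVP in the gas phase.

How far has the forming bond come at the transition state? Early or late is judged here by the bond order: the forming bond has come 24% of its way at the transition state (early under 40%, late over 60%), which makes it early; the place on the way, in per cent of the stretch, is a second measure.

By what point of the stretch has C6-C4 covered the middle of its change? C6-C4 has made half of its change by 48% of the stretch of the path in which the bonds change.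

The atoms to look at now are again C6 and C4. The point at 51% of the stretch of the path in which the bonds change has an electronic energy at B3LYP-D3(BJ)/def2-SVP in the gas phase of 7.6 kcal/mol above the minimum at the reactant end of the path, with 2.20 Å for C6-C4 (bond order 0.58). The point at 51% of that stretch is not the path's end: its energy stands 51.9 kcal/mol above the minimum at the product end of the path. The step carries a reaction energy of -44.3 kcal/mol between the minima at the two ends of the path, in electronic energy at B3LYP-D3(BJ)/def2-SVP in the gas phase. On the same geometries the more reliable ωB97M-V/def2-TZVP gives this step a reaction energy of -55.2 kcal/mol.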